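`C=C(C)[C:5](O)=[O:3].N[O:4][CH2:2][CH3:8]`

Let us start with the ring, and draw it atom by atom. Going round, we have C5, O3, H8, C8, C2 and O4, six atoms in all, and every bond that changes in this step lies on that ring. The two molecules that supply it are the acid `C=C(C)C(=O)O` and the aminooxy ether `CCON`; with the labels on, the whole step is `C=C(C)[C:5](O)=[O:3].N[O:4][CH2:2][CH3:8]>>[CH2:8]=[CH2:2].C=C(C)[C:5](O)([OH:3])[O:4]N`.

What do the drawn structures demand? Two bonds form: O4-C5 forms between the ether oxygen and the carboxyl carbon, and H8-O3 forms at the carbonyl oxygen. Two bonds break: C8-H8 breaks at the methyl end of the ethyl group, and C2-O4 breaks next to it. C5-O3 drops to a single bond, and C2-C8 rises to a double bond. The ethyl group leaves as ethene, `C=C`, and the carboxyl carbon ends up with four single bonds, three of them to oxygen, in `C=C(C)C(O)(O)ON`.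

That leaves us with questions that the drawing is silent on. How high is the climb? Where on the path does the transition state lie? Do the four bonds change in one stage or in several?

We need conventions on the board at this point. For what comes next, energies are given in electronic energy at B3LYP-D3(BJ)/def2-SVP in the gas phase, unless something else is named, and a barrier is counted from the complex of the two partners. Likewise, bond orders are Wiberg bond orders in the IAO basis.

Now we walk along the path from the reactant end, and we stop where the ring is in the middle of its changes. We keep our eyes on the two oxygen contacts at C5 and at H8, and on the two bonds of the ethyl group. In the calculation, at 49% of the stretch of the path in which the bonds change the electronic energy at B3LYP-D3(BJ)/def2-SVP in the gas phase is 56.2 kcal/mol above the complex of the two partners, with O4-C5 at 1.73 Å (bond order 0.44), H8-O3 at 1.63 Å (0.11), C8-H8 at 1.12 Å (0.80), C2-O4 at 1.78 Å (0.70).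

Where is the top from here? As computed, the transition state lies at 67% of the stretch of the path in which the bonds change. As for its character, judged by how far the bond changes have come, the transition state is central. The height of that saddle point comes out as a 67.1 kcal/mol barrier in electronic energy above the complex of the two partners at B3LYP-D3(BJ)/def2-SVP in the gas phase. On the same geometry, the second level has a 69.3 kcal/mol barrier in electronic energy above the complex of the two partners at ωB97M-V/def2-TZVP//B3LYP-D3(BJ)/def2-SVP in the gas phase.

Then the question of stages. Here along the path the bonds change in one stage.

What remains is the product end of the stretch. There we look at ethene parting from O4 and from H8, and at the new hydroxyl group on C5. The optimised path shows that at 98% of the stretch of the path in which the bonds change the electronic energy at B3LYP-D3(BJ)/def2-SVP in the gas phase is 43.1 kcal/mol above the complex of the two partners, with O4-C5 at 1.43 Å (bond order 0.89), H8-O3 at 0.98 Å (0.77), C8-H8 at 1.84 Å (0.07), C2-O4 at 2.25 Å (0.07).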